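Step to keep for later: `C[Si](C)(C)C[C@@H:3]1[CH:7]=[CH:2][CH2:6][O:1][S@:4]1=O>>C[Si](C)(C)C/[CH:3]=[CH:7]/[CH:2]=[CH2:6].O=[S:4]=[O:1]`.

As drawn, from left to right, this step is a retro-hetero-Diels-Alder loss of sulfur dioxide from a sultine to a diene.

Bonds to account for: C3-S4 breaks and C6-O1 breaks. Every pair of atoms joined on the product side is already joined in the reactant. C3-C7 rises to a double bond, C2-C6 rises to a double bond and O1-S4 rises to a double bond, while C7-C2 drops to a single bond.

The reactant is one molecule with a six-membered ring; read round, it runs S4, O1, C6, C2, C7, C3 and back to S4. S4 carries a second oxygen, unlabelled and doubly bonded, and is a stereocentre as drawn. C3 is a stereocentre as drawn too, with one hydrogen and the trimethylsilylmethyl group on it: a methylene joined to a silicon that bears three methyl groups. C6 is a ring methylene between C2 and O1.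

The product side has two molecules. One is the open-chain diene, its four-carbon backbone running C3, C7, C2, C6, with the trimethylsilylmethyl group on C3 and a methylene end at C6. Its C3-C7 double bond is drawn trans. The other is sulfur dioxide, where S4 holds O1 and the unlabelled oxygen.

The two levels differ in how the energy is computed, not in the structures: the geometries are those of B3LYP-D3(BJ)/def2-SVP; each reaction energy is taken between the separate, relaxed molecules of the two sides; the comparison is of electronic energies in the gas phase.

This step's reaction energy is 13.3 kcal/mol at B3LYP-D3(BJ)/def2-SVP and 6.3 kcal/mol at ωB97M-V/def2-TZVP: the reaction energy shifts by -7.0 kcal/mol.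

Within the class, over 326 counted steps, the median shift is -5.8 kcal/mol and eight of ten fall between -6.9 kcal/mol and -4.1 kcal/mol; among those counted, this step lies under that span.

For a further step of this class, take 5.8 kcal/mol off the value at B3LYP-D3(BJ)/def2-SVP, and the result estimates that step's reaction energy at ωB97M-V/def2-TZVP, allowing 1.7 kcal/mol, as far as that span reaches from the median; that margin is on the change of level alone.

For this step the rule yields 13.3 kcal/mol less 5.8 kcal/mol, that is 7.5 kcal/mol; the calculation at ωB97M-V/def2-TZVP has 6.3 kcal/mol, a gap of 1.2 kcal/mol, inside the margin; since the margin is the span's longer side, a step beyond the end nearer the median can still lie inside it.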